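`C/[N:3]=[N+:1](\C)[N-:8]C(=O)C(F)(F)F.c1csc([C:4]#[CH:9])c1`

Methyl groups sit on N3 and N1 and a trifluoroacetyl group sits on N8, while a thiophene ring sits on C4 and a single hydrogen on C9: `C/[N:3]=[N+:1](\C)[N-:8]C(=O)C(F)(F)F.c1csc([C:4]#[CH:9])c1>>C[N:3]1[N:1](C)[N:8](C(=O)C(F)(F)F)[C:4](c2cccs2)=[CH:9]1`. The step drawn here, read from left to right, is a 1,3-dipolar cycloaddition of an azimine to an alkyne.

The azimine `C/[N:3]=[N+:1](\C)[N-:8]C(=O)C(F)(F)F` is an open chain of three nitrogens, N3, N1 and N8. A double bond joins N3 to N1; N1 carries the formal plus charge and N8 the formal minus charge. The carbonyl carbon of the trifluoroacetyl group is bonded directly to N8, and the carbon beyond it bears three fluorines. The alkyne `c1csc([C:4]#[CH:9])c1` is terminal: a triple bond joins C4 and C9, C4 is bonded to the thiophene carbon next to the sulfur, and C9 bears the hydrogen. The product `C[N:3]1[N:1](C)[N:8](C(=O)C(F)(F)F)[C:4](c2cccs2)=[CH:9]1` is a ring of five atoms, N3, N1, N8, C4 and C9, with no formal charge drawn on any atom. Two bonds are new on the product side. N3-C9 forms between the methyl-bearing end of the nitrogen chain and the hydrogen-bearing alkyne carbon. N8-C4 forms between the acylated nitrogen and the thiophene-bearing alkyne carbon. No bond is gone outright. N3-N1 drops to a single bond, and N3 ends with three single bonds, to its methyl group, N1 and C9. The triple bond C4-C9 is a double bond on the product side.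

Electronic energies in the gas phase are used throughout; reaction energies are differences between the separate, relaxed molecules of the two sides; one set of geometries, optimised at B3LYP-D3(BJ)/def2-SVP, serves both levels. At B3LYP-D3(BJ)/def2-SVP this step's reaction energy is -63.4 kcal/mol; at B3LYP-D3(BJ)/def2-TZVP it is -52.0 kcal/mol: a shift of +11.4 kcal/mol. Among the 413 steps counted for this class, the median shift is +9.5 kcal/mol, with eight of ten between +7.8 kcal/mol and +11.4 kcal/mol; this step is among those counted and lies at the upper end of that span. For a further step in this class, add 9.5 kcal/mol to the value at B3LYP-D3(BJ)/def2-SVP, and the result estimates its reaction energy at B3LYP-D3(BJ)/def2-TZVP, with a margin of 1.9 kcal/mol, as far as that span reaches from the median; such a margin covers the move from one level to the other and says nothing of the error left at the second. On this step: -63.4 kcal/mol plus 9.5 kcal/mol gives -53.9 kcal/mol; the calculation at B3LYP-D3(BJ)/def2-TZVP has -52.0 kcal/mol, a gap of 1.9 kcal/mol, inside the margin.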